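What happens in this step, and how high is its barrier: `[H]/N=[CH:3]\[CH:7](O)[C:1](O)=[O:2]>>[H]/N=[CH:3]\[O:2]/[C:1](O)=[CH:7]/O`?

Begin with the ring of atoms in which the bonds change: C1, O2, C3 and C7 make up a ring of four atoms at the saddle point. What changes in this step is this: a carbon-oxygen bond forms, a carbon-carbon bond breaks, a carbon-carbon single bond becomes a double bond and a carbon-oxygen double bond becomes a single bond; the class of this step holds steps that start from one molecule, taken from two public data sets and computed anew, that share one pattern of such changes with it. Membership goes by the changing bonds and by which of them share an atom, not by what else the molecule bears; the largest member has 10 non-hydrogen atoms.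

Now read the reactant along its chain. C3 is the end carbon: it bears one hydrogen and a double bond to a nitrogen that carries a hydrogen of its own, which gives an imine group. C3 is joined to C7, the middle carbon, which bears one hydrogen and a hydroxyl group. C7 is joined in turn to C1, the carbon of a carboxylic acid group, which bears a hydroxyl group and the doubly bonded O2. Between C3 and O2 in the chain stand C7 and C1.

In the step, the C7-C3 bond breaks and the C3-O2 bond forms. C1-O2 drops to a single bond, and C7-C1 rises to a double bond. What is new in the product is an oxygen bridge: O2 now links C3 and C1, and C3 bears the nitrogen, its hydrogen and O2. C1 and C7 share the new double bond, each with a hydroxyl group on it, and that makes the product an enediol; C7 also bears its hydrogen.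

B3LYP-D3(BJ)/def2-SVP for energies, geometries and harmonic frequencies alike, an ideal gas at 298.15 K and 1 atm; in this class one molecule passes through the saddle point, and barriers count from the minimum at the reactant end of the path. To reach a free energy of activation the electronic barrier is corrected for zero-point energy, for thermal enthalpy and, through minus the temperature times its change, for entropy. For this step the calculation gives 67.8 kcal/mol in electronic energy and 65.7 kcal/mol in free energy: its correction is -2.1 kcal/mol. Among 244 steps of this class the correction runs from -3.2 kcal/mol to -0.4 kcal/mol in four cases of five, with -1.8 kcal/mol as its median; the step told here lies inside that range. To estimate a further step of this class, take 1.8 kcal/mol off its electronic barrier and expect to be within 1.4 kcal/mol, as for at least four in five counted steps. Tried on this step: 67.8 kcal/mol with 1.8 kcal/mol taken off comes to 66.0 kcal/mol; the calculation gives 65.7 kcal/mol: 0.3 kcal/mol off, inside the margin.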